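Student: What has to happen for `CCOC(=O)[C@@H:2]1[CH2:9][C:5](c2ccccc2)=[N:1]1>>CCOC(=O)/[CH:2]=[N:1]\[C:5](c1ccccc1)=[CH2:9]` to go, and what does it cost?

Tutor: Start with the drawing. The reactant holds a ring of four atoms. Going round it, we meet N1, C2, C9 and C5. C2 carries the ester group and one hydrogen, and it sits next to both N1 and C9. C5 carries the phenyl group and is double-bonded to N1. C9 is a plain methylene that links C2 and C5.

As drawn, from left to right, this step is a four-electron ring opening of a 1-azetine.

Now compare the two sides. One bond breaks, C9-C2, and the ring is gone. The product is an open chain running C2, N1, C5, C9, with the ester group still on C2 and the phenyl group still on C5. C9-C5 rises to a double bond, N1-C2 rises to a double bond, and C5-N1 drops to a single bond.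

That leaves some open questions. How long is C9-C2 at the saddle point, and how far have the bonds around it moved? Does charge gather at either end of the breaking bond? Where on the path does the saddle point lie?

For what follows, the bond orders are of Wiberg's kind, in the IAO basis and the charges are IAO charges, at B3LYP-D3(BJ)/def2-SVP. The optimised structures have a C9-C2 distance of 1.55 Å at the reactant end of the path and a C9-C2 distance of 2.15 Å at the transition state. C9-C2 stands at 49% of its change in bond order, with a bond order of 0.52 for C9-C2. Around it the saddle point has a bond order of 1.29 for C9-C5, a bond order of 1.36 for N1-C2 and a bond order of 1.49 for C5-N1.

Next, the charges. The methylene end carries a charge of -0.29 e on C9 at the reactant end of the path and a charge of -0.31 e on C9 at the transition state. The end bearing the ester group carries a charge of -0.03 e on C2 at the reactant end of the path and a charge of 0.00 e on C2 at the transition state.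

As for the place on the path, this is a central transition state, and along the path the bonds change in one stage.

How high is the climb to this point? For the energies, barriers are counted from the reactant at its lowest located minimum; unless something else is named they are given in free energy (low modes after Grimme, 1 M), in the gas phase, at ωB97X-D/def2-TZVP//B3LYP-D3(BJ)/def2-SVP. The calculation gives a barrier in free energy (low modes after Grimme, 1 M) above the reactant at its lowest located minimum at ωB97X-D/def2-TZVP//B3LYP-D3(BJ)/def2-SVP in the gas phase that comes to 36.4 kcal/mol.

Does a surrounding continuum move that figure? Going from the gas phase to the SMD (solvation model based on density) continuum model of acetonitrile at B3LYP-D3(BJ)/def2-SVP, in electronic energy, moves the barrier, counted from the reactant at its lowest located minimum, by 0.6 kcal/mol, which counts as about the same.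

And where does the step end? It closes with a reaction energy in free energy (low modes after Grimme, 1 M) between the separate, relaxed molecules of the two sides at ωB97X-D/def2-TZVP//B3LYP-D3(BJ)/def2-SVP in the gas phase that comes to 5.3 kcal/mol.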